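What happens, bond by bond, when `CC(=O)N(C)[C:3](=[CH2:2])[CH-:7][N+:4](C)=[CH2:8]>>CC(=O)N(C)[C:3]1=[CH:7][N:4](C)[CH2:8][CH2:2]1` runs from left to right, and how high is its barrier?

C8-C2 forms, joining the two methylene ends of the chain C2, C3, C7, N4, C8. This is the one new bond drawn, and no bond is drawn as breaking. The bonds between those ends have to reorganise as well: C3-C2 drops to a single bond, N4-C8 drops to a single bond, and C7-C3 rises to a double bond. As drawn, from left to right, this step is a 1,5-electrocyclisation of a C-vinyl azomethine ylide.

The reactant has a formal negative charge on C7 and a formal positive charge on N4, and both are neutral in the product as drawn. N4 bears a methyl group throughout. C3 bears the nitrogen of an amide group with methyl and acetyl substituents, and C7 keeps its one hydrogen. The product contains a five-membered ring with one nitrogen atom. Its ring atoms are C3, C7, N4, C8 and C2.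

By bond order is meant the Wiberg bond order in the IAO basis, by charge the IAO charge, at B3LYP-D3(BJ)/def2-SVP.

Does the passage from reactant to product run through an intermediate? In the calculation, the path runs in one stage.

How far apart are the two methylene carbons at the saddle point? The optimised structure has C8-C2 at 2.45 Å at the transition state, on the way to C8-C2 at 1.54 Å at the product end of the path. The same structure has C8-C2 with a bond order of 0.44 at the transition state. C8-C2 stands at 32% of its change in bond order.

What about the bonds of the chain between the two ends? The saddle point has N4-C8 with a bond order of 1.31, C3-C2 with a bond order of 1.41 and C7-C3 with a bond order of 1.43.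

Where does this place the saddle point between the two ends of the path? The saddle point is early.

What happens to the charge on the two methylene ends as they meet? The calculation places a charge of -0.32 e on C8 at the reactant end of the path beside a charge of -0.25 e on C8 at the transition state. For the other end it places a charge of -0.37 e on C2 at the reactant end of the path beside a charge of -0.36 e on C2 at the transition state.

How high is the climb to this saddle point? What follows is electronic energy at PBE0-D3(BJ)/def2-SVP on geometries from B3LYP-D3(BJ)/def2-SVP in the gas phase wherever nothing else is named, with each barrier counted from the minimum at the reactant end of the path. The step has an 8.3 kcal/mol barrier in electronic energy above the minimum at the reactant end of the path at PBE0-D3(BJ)/def2-SVP//B3LYP-D3(BJ)/def2-SVP in the gas phase.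

Where does the step end? It ends with a -43.4 kcal/mol reaction energy in electronic energy between the minima at the two ends of the path at PBE0-D3(BJ)/def2-SVP//B3LYP-D3(BJ)/def2-SVP in the gas phase.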